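Look at the four-membered ring with me, and begin where the forecaster began. On seeing `C[N:6]1[C:3](=O)[CH:8](C)[CH:9]1C`, the forecaster thought of a ring that would split straight across into two unsaturated fragments. You can read the bookkeeping off the drawing yourself. The ring holds N6, C3, C8 and C9. C3 carries the carbonyl oxygen, N6 carries a methyl group, and C8 and C9 carry one methyl group each. C9-C8 breaks and N6-C3 breaks. What is left? One fragment is `C/[N:6]=[CH:9]\C`, in which C9-N6 rises to a double bond. The other fragment is `C[CH:8]=[C:3]=O`, in which C8-C3 rises to a double bond next to the carbonyl group.

Which of the two breaking bonds would be stretched further at the saddle point? The forecaster reasoned from the reverse reaction, the joining of the two fragments. It mistakenly thought that in that joining the carbon-carbon bond would close first and the bond from nitrogen to the acyl carbon would close last, whereas in the Staudinger reaction of an imine with a ketene the bond from nitrogen forms first. The forecaster inferred that the order it had assumed should invert when the ring opens. N6-C3 was therefore expected to be the longer of the two at the transition state, and C9-C8 was expected to keep appreciable overlap.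

How high a climb did it picture? The forecaster argued that the three methyl groups should each help the fragment that they end up on, and that opening the small ring should help as well. It reasoned that the trade of two strong single bonds for the two fragments would still cost energy, so it expected a demanding activation energy.

And the position of the transition state? The forecaster thought that the energy cost would push it somewhat past the midpoint. It reasoned that the retained carbon-carbon overlap would keep it away from the product side, so its guess was central.

Now turn to the geometry, starting at the ring as it stands before anything moves. The optimised structure has C9-C8 measuring 1.57 Å at the reactant end of the path and N6-C3 measuring 1.37 Å. Follow the carbon-carbon bond to the top of the path, where the reacting atoms form a ring of four atoms. There you find C9-C8 measuring 2.56 Å at the transition state. The forecast of 1.95 Å for C9-C8 is 0.61 Å shorter than the calculated value. What about the bond from nitrogen to the carbonyl carbon? The same structure shows N6-C3 measuring 1.60 Å. On this second distance, the forecast of 2.10 Å for N6-C3 is 0.50 Å longer than the calculated value.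

Lengths are one way to describe a bond, and you will want a second. A word on definitions comes before it: the charges are IAO charges and the bond orders are of Wiberg's kind, in the IAO basis, at B3LYP-D3(BJ)/def2-SVP. Set the same two bonds side by side: the bond order of C9-C8 at the transition state, 0.26, is smaller than that of N6-C3, 0.70. The two bonds that stay in the fragments show a C8-C3 bond order of 1.36 at the transition state and a C9-N6 bond order of 1.29. How far along is each breaking bond? In the calculation, C9-C8 stands at 73% of its change in bond order, and N6-C3 stands at 41% of its change in bond order. Averaging is done for you as well: the two breaking bonds have made 57% of their change in bond order on average. That brings you to the place of the saddle point along the path. The blind forecast that the transition state would be central holds: this is a central transition state.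

Only the energy remains, and it needs its convention stated once: the level is ωB97M-V/def2-TZVP//B3LYP-D3(BJ)/def2-SVP in the gas phase and the energies are given in electronic energy, unless something else is named; a barrier is counted from the minimum at the reactant end of the path. How do the two ends of the path compare? The calculation gives a reaction energy in electronic energy between the minima at the two ends of the path at ωB97M-V/def2-TZVP//B3LYP-D3(BJ)/def2-SVP in the gas phase that comes to 39.3 kcal/mol. How high is the top? The climb comes out as a 70.6 kcal/mol barrier in electronic energy above the minimum at the reactant end of the path at ωB97M-V/def2-TZVP//B3LYP-D3(BJ)/def2-SVP in the gas phase. As for the height, the blind forecast of 48.0 kcal/mol for the barrier in electronic energy above the minimum at the reactant end of the path at ωB97M-V/def2-TZVP//B3LYP-D3(BJ)/def2-SVP in the gas phase lies 22.6 kcal/mol under the calculated value.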